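In `CC[SiH2:3][CH2:6]/[CH:8]=[CH:5]/C>>CC[SiH2:3][C@H:5](C)[CH:8]=[CH2:6]` the bond to make is Si3-C5 and the bond to break is Si3-C6. The step drawn here, read from left to right, is a 1,3-silyl shift of an allylsilane.

The reactant is a silane with four groups on Si3: an ethyl group, two hydrogens and the methylene carbon C6. C6 starts a chain of four carbons. It is singly bonded to C8, C8 carries a double bond to C5, and C5 bears one hydrogen and a methyl group. C8 bears one hydrogen and C6 bears two. The double bond is drawn trans, with C6 and the methyl group on opposite sides of it. The three carbons C6, C8 and C5 form the allyl unit. C6 is the end that holds the silicon, and C5 is the other end, the one with the methyl group. As drawn, the reactant has no stereocentre.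

Si3-C6 breaks and Si3-C5 forms. In the same step, C6-C8 rises to a double bond and C8-C5 drops to a single bond. No hydrogen changes its atom, and the ethyl group and the two hydrogens on Si3 stay where they are. Reactant and product are isomers.

What is new in the product is at the two ends of the allyl unit. C5 now bears Si3, the methyl group, one hydrogen and C8, and it is a stereocentre, drawn with one configuration. C6 is now a terminal methylene, bonded to C8 alone.

Electronic energies in the gas phase, barriers from the reactant at its lowest located minimum; both levels on geometries from B3LYP-D3(BJ)/def2-SVP. This step's barrier is 48.8 kcal/mol at M06-2X/def2-TZVP and 49.9 kcal/mol at ωB97M-V/def2-TZVP: it moves by +1.1 kcal/mol. For that change the class's median is +1.5 kcal/mol over 138 steps computed alike; eight of ten lie between +1.1 kcal/mol and +2.0 kcal/mol; this step lies at the lower edge of that span. Add the class's median to a barrier at M06-2X/def2-TZVP: in eight of ten or more of these steps the sum lay within 0.5 kcal/mol of the barrier at ωB97M-V/def2-TZVP; on a next step of the class allow for as much. This step's own sum, 50.3 kcal/mol, misses its barrier at ωB97M-V/def2-TZVP by 0.4 kcal/mol: within the allowance; with nothing added the two barriers lie 1.1 kcal/mol apart; this step is one of the 138 steps counted.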